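`N#CC[N:4]=[N+:2]=[N-:9].CC/[CH:7]=[CH:1]\C`

The ring of atoms in which the bonds change runs through N4, N2, N9, C7 and C1, in the reaction drawn as `N#CC[N:4]=[N+:2]=[N-:9].CC/[CH:7]=[CH:1]\C>>CC[C@H:7]1[N:9]=[N:2][N:4](CC#N)[C@H:1]1C`. As drawn, from left to right, this step is a 1,3-dipolar cycloaddition of an azide to an alkene. On the left stand two molecules. The azide is azidoacetonitrile, with a chain of three nitrogens, N4, N2 and N9, a formal positive charge on the middle atom N2 and a formal negative charge on the terminal atom N9. N4 is the nitrogen that carries the substituent, a methylene group bearing a cyano group. The alkene is an open chain of five carbons with its double bond between C1 and C7. C1 carries a methyl group and C7 an ethyl group, and the drawing places these two groups cis across that double bond. On the right stands one molecule, built on a ring of five atoms, three nitrogens and two carbons, and it bears no formal charge. Two bonds are new: N4-C1 forms at the substituted end of the azide, and N9-C7 forms at its terminal end. C1-C7 drops to a single bond, and N4-N2 drops to a single bond. In the product, C1 and C7 are stereocentres, each with one hydrogen, and the methyl and ethyl groups stand cis on the ring. Everything here is at B3LYP-D3(BJ)/def2-SVP in the gas phase, the geometries and harmonic frequencies too; both reaction energies are taken between the separate, relaxed molecules of the two sides, the reactant side's energy being taken off the product side's; in this class two molecules become one; each species counts as an ideal gas at 1 atm, 298.15 K. For this step the calculation gives a reaction energy of -32.6 kcal/mol in electronic energy and of -13.9 kcal/mol in free energy: its correction is +18.7 kcal/mol. Two molecules end as one, so free motion has turned into vibration: the entropy term alone comes to +15.6 kcal/mol; beside the entropy term stands +3.1 kcal/mol of zero-point energy and thermal enthalpy. Over all 22,021 computed steps in which two molecules become one, whatever their class, none larger than 28 non-hydrogen atoms, the corrections centre on a median of +18.1 kcal/mol, with four in five between +16.1 kcal/mol and +19.7 kcal/mol; without a class to go by, the estimate is the electronic reaction energy plus 18.1 kcal/mol, give or take 2.0 kcal/mol. The margin is too narrow for some kinds of joining, though, whose correction is only about 15 kcal/mol. Counting this class alone, 636 steps give a median correction of +17.5 kcal/mol, four in five between +16.6 kcal/mol and +18.5 kcal/mol; the step told here stands over that range. To estimate the reaction energy in free energy of a further step of this class, add 17.5 kcal/mol to its electronic reaction energy and allow 1.0 kcal/mol, that range's farthest reach from its median; the two margins come from how far the corrections scatter; the error of the level itself is in neither. On this step, by the count of molecules alone, -32.6 kcal/mol plus 18.1 kcal/mol gives -14.5 kcal/mol, 0.6 kcal/mol from the computed -13.9 kcal/mol: inside the count's margin of 2.0 kcal/mol. The class's rule on this step: -32.6 kcal/mol plus 17.5 kcal/mol gives -15.1 kcal/mol, 1.2 kcal/mol from the computed -13.9 kcal/mol, outside the class's margin of 1.0 kcal/mol; here the coarser rule comes nearer.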